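`[N-:8]=[N+:9]=[O:7].O=[N+]([O-])[C:6]1=[CH:2]CCCC1`

Five atoms, O7, N9, N8, C6 and C2, make up the ring of reacting atoms at the saddle point of this step: `[N-:8]=[N+:9]=[O:7].O=[N+]([O-])[C:6]1=[CH:2]CCCC1>>O=[N+]([O-])[C@:6]12CCCC[C@H:2]1[O:7][N:9]=[N:8]2`. As drawn, from left to right, this step is a 1,3-dipolar cycloaddition of nitrous oxide to an alkene. On the alkene side, C6 carries the nitro group and is joined by the double bond to C2, and both atoms belong to a six-membered carbon ring. On the other side stands the chain of N8, N9 and O7. Two bonds form, O7-C2 and N8-C6. The bond C2-C6 drops to a single bond, and O7-N9 drops to a single bond.

The saddle point and the minima on both sides were optimised at B3LYP-D3(BJ)/def2-SVP in gas phase, and every other level here is a single point on those geometries. How high is the barrier at the geometry's own level? And what do the other levels give on the same structures?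

Here the level is B3LYP-D3(BJ)/def2-SVP in the gas phase, energies are told in electronic energy and a barrier is measured from the separated molecules, save where something else is named. For the step as drawn, the calculation arrives at a barrier that comes to 26.8 kcal/mol above the separated molecules, in electronic energy at B3LYP-D3(BJ)/def2-SVP in the gas phase. A single point with a second basis set yields a barrier that comes to 25.2 kcal/mol above the separated molecules, in electronic energy at B3LYP-D3(BJ)/6-31G(d)//B3LYP-D3(BJ)/def2-SVP in the gas phase. A second functional in the original basis set yields a barrier that comes to 27.0 kcal/mol above the separated molecules, in electronic energy at PBE0-D3(BJ)/def2-SVP//B3LYP-D3(BJ)/def2-SVP in the gas phase. The two remaining single points differ from the geometry's own level in both functional and basis set. One of them comes out at a barrier that comes to 29.1 kcal/mol above the separated molecules, in electronic energy at M06-2X/6-31G(d)//B3LYP-D3(BJ)/def2-SVP in the gas phase. The other comes out at a barrier that comes to 31.2 kcal/mol above the separated molecules, in electronic energy at ωB97M-V/def2-TZVP//B3LYP-D3(BJ)/def2-SVP in the gas phase.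

Now the reaction energies, taken in the same sequence of levels. The geometry's own level returns a -1.2 kcal/mol reaction energy between the separate, relaxed molecules of the two sides, in electronic energy at B3LYP-D3(BJ)/def2-SVP in the gas phase. The second basis set returns a -4.6 kcal/mol reaction energy between the separate, relaxed molecules of the two sides, in electronic energy at B3LYP-D3(BJ)/6-31G(d)//B3LYP-D3(BJ)/def2-SVP in the gas phase. The second functional returns a -5.8 kcal/mol reaction energy between the separate, relaxed molecules of the two sides, in electronic energy at PBE0-D3(BJ)/def2-SVP//B3LYP-D3(BJ)/def2-SVP in the gas phase. The two remaining single points return a -10.6 kcal/mol reaction energy between the separate, relaxed molecules of the two sides, in electronic energy at M06-2X/6-31G(d)//B3LYP-D3(BJ)/def2-SVP in the gas phase, and then a -6.5 kcal/mol reaction energy between the separate, relaxed molecules of the two sides, in electronic energy at ωB97M-V/def2-TZVP//B3LYP-D3(BJ)/def2-SVP in the gas phase.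

What separates each barrier from the value at the geometry's own level, and in which direction? For the second basis set, with B3LYP-D3(BJ)/def2-SVP as the reference, B3LYP-D3(BJ)/6-31G(d)//B3LYP-D3(BJ)/def2-SVP gives a barrier, counted from the separated molecules, that is 1.6 kcal/mol lower, in electronic energy in the gas phase. For the second functional, with B3LYP-D3(BJ)/def2-SVP as the reference, PBE0-D3(BJ)/def2-SVP//B3LYP-D3(BJ)/def2-SVP moves the barrier, counted from the separated molecules, by no more than 0.2 kcal/mol, in electronic energy in the gas phase: the two values count as about the same. Turning to the third single point, with B3LYP-D3(BJ)/def2-SVP as the reference, M06-2X/6-31G(d)//B3LYP-D3(BJ)/def2-SVP gives a barrier, counted from the separated molecules, that is 2.3 kcal/mol higher, in electronic energy in the gas phase. For the final single point, with B3LYP-D3(BJ)/def2-SVP as the reference, ωB97M-V/def2-TZVP//B3LYP-D3(BJ)/def2-SVP gives a barrier, counted from the separated molecules, that is 4.4 kcal/mol higher, in electronic energy in the gas phase.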